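Exam question: how high is the barrier of the step below, how long are the two changing boron-carbon bonds at its transition state, and where along the path does that transition state stand?

The forecaster could see the structures, the bonds that change, the level, the medium and the question; it could see no number of the calculation. The reaction as drawn is `CCO[C:5]1=[CH:1][C@H:7]([B:9](C)C)[CH:6]=[CH:4]1>>CCO[C:5]1=[CH:4][C@@H:6]([B:9](C)C)[CH:7]=[CH:1]1`. The step drawn here, read from left to right, is a [1,5]-sigmatropic shift of a boryl group around a cyclopentadiene ring. The two sides of this step are mirror images of one molecule, which a drawing without stereo marks does not show: the step is degenerate.

The structures are read first. The reactant is a five-membered ring with an ethoxy group and a dimethylboryl group on it. The ethoxy group stands on C5. The boryl group stands on C7, the one saturated ring carbon, and its boron atom is B9. C5 is double-bonded to C1, and C6 is double-bonded to C4. C6 is a ring neighbour of C7. In the drawn step the B9-C7 bond breaks and the B9-C6 bond forms. On the drawing, C7-C1 rises to a double bond and C4-C5 rises to a double bond. C6-C4 drops to a single bond, and so does C5-C1. In the product the ethoxy group still stands on C5, now on the double bond to C4, and C6 is the saturated ring carbon that bears the boryl group. The two methyl groups on B9 and the ethyl chain of the ethoxy group take no part in the drawn change.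

The forecaster reasoned that the empty orbital on boron would overlap with the filled pi system of the diene as B9-C7 stretched. It pictured a three-centre arrangement with boron bridging C6 and C7 roughly symmetrically. From the structures one would expect the ethoxy group on C5 to push electron density into the diene and to stabilise the electron-poor boron in the bridge. The forecaster concluded that the barrier should be low. The forecaster judged reactant and product to be dienes of very similar type, so it expected the step to be close to thermoneutral. The transition state should then sit midway along the path, with the forming and breaking bonds of about equal length. Each of these bonds should be stretched beyond a normal boron-carbon single bond in such a bridge, and the forecaster assumed one value for both.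

Now the calculation. What follows is electronic energy at ωB97M-V/def2-TZVP on geometries from B3LYP-D3(BJ)/def2-SVP in the gas phase, with each barrier counted from the minimum at the reactant end of the path, wherever nothing else is named. The step costs a 6.7 kcal/mol barrier at ωB97M-V/def2-TZVP//B3LYP-D3(BJ)/def2-SVP in the gas phase, in electronic energy, above the minimum at the reactant end of the path. The blind forecast of 10.0 kcal/mol for the barrier in electronic energy above the minimum at the reactant end of the path at ωB97M-V/def2-TZVP//B3LYP-D3(BJ)/def2-SVP in the gas phase came out 3.3 kcal/mol too high.

The saddle point itself has a single imaginary frequency of 323i cm-1. The breaking bond comes next. The optimised structures have B9-C7 at 1.61 Å at the reactant end of the path and B9-C7 at 1.81 Å at the transition state. The forecast of 1.95 Å for B9-C7 came out 0.14 Å too long, which counts as a hit.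

The forming bond is read from the other end of the path. Here the computed geometries give B9-C6 at 1.61 Å at the product end of the path and B9-C6 at 1.77 Å at the transition state. The forecast of 1.95 Å for B9-C6 came out 0.18 Å too long.

The electronic structure comes next. Charges are IAO charges and bond orders are Wiberg bond orders in the IAO basis, at B3LYP-D3(BJ)/def2-SVP. At the migrating group the calculation sets B9 with a charge of 0.34 e at the reactant end of the path beside B9 with a charge of 0.28 e at the transition state. The carbon it leaves has C7 with a charge of -0.23 e at the reactant end of the path and C7 with a charge of -0.18 e at the transition state. The carbon it reaches has C6 with a charge of -0.13 e at the reactant end of the path and C6 with a charge of -0.19 e at the transition state.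

On the ring, the saddle point has a bond order of 1.29 for C7-C1 and a bond order of 1.39 for C4-C5. Beside them stand a bond order of 1.26 for C6-C4 and a bond order of 1.37 for C5-C1.

How far have the two boron-carbon bonds come at this point? Their computed values are a bond order of 0.56 for B9-C6 and a bond order of 0.50 for B9-C7. B9-C6 stands at 58% of its change in bond order, and B9-C7 stands at 50% of its change in bond order. On average the two forming and breaking bonds stand at 54% of their change in bond order. The structure also has a synchronicity of 0.93 at the transition state. The blind forecast that the transition state would be central holds: the transition state is central.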